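`COC[S@@:5](=O)[O:1][CH2:6][CH:8]=[C:3](C)C`

The two bonds at issue, C3-S5 to be made and C6-O1 to be broken, stand in the reaction as drawn: `COC[S@@:5](=O)[O:1][CH2:6][CH:8]=[C:3](C)C>>COC[S:5](=O)(=[O:1])[C:3](C)(C)[CH:8]=[CH2:6]`. As drawn, from left to right, this step is a [2,3] rearrangement of an allyl sulfinate to an allyl sulfone. In the reactant, the sulfur S5 carries a methoxymethyl group, a terminal oxygen and O1, and its configuration is drawn as defined. O1 links S5 to the methylene carbon C6, which is joined to C8. C8 bears one hydrogen and is double-bonded to C3, and C3 carries two methyl groups. The new bond joins S5 to C3, the alkene carbon that is not attached to C6. At the saddle point, the reacting atoms S5, O1, C6, C8 and C3 form a ring of five atoms. In the product, C3 is a quaternary carbon bearing S5, two methyl groups and C8. C3-C8 drops to a single bond, and C8-C6 rises to a double bond, with C6 now a terminal methylene. O1-S5 rises to a double bond, and S5 now bears two oxo oxygens. The geometries come from B3LYP-D3(BJ)/def2-SVP; the barriers, electronic energies in the gas phase, count from the reactant at its lowest located minimum. At B3LYP-D3(BJ)/def2-SVP this step's barrier is 31.3 kcal/mol, at B3LYP-D3(BJ)/def2-TZVP 24.5 kcal/mol: a move by -6.8 kcal/mol. Over 98 steps of the class, computed alike, that change has a median of -7.1 kcal/mol; its middle eight tenths run from -7.8 kcal/mol to -6.1 kcal/mol: this step lies inside that span. Take what B3LYP-D3(BJ)/def2-SVP gives for the barrier of a next step computed alike, add the class's median, and the result estimates the B3LYP-D3(BJ)/def2-TZVP barrier within an allowance of 1.0 kcal/mol: in eight of ten cases or more a counted step stayed within the allowance. Taken as it is, this step's barrier at B3LYP-D3(BJ)/def2-SVP misses the one at B3LYP-D3(BJ)/def2-TZVP by 6.8 kcal/mol; adding the median gives 24.2 kcal/mol and leaves 0.3 kcal/mol: within the allowance. This step belongs to the 98 steps counted.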